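`C[CH2:4][OH:6].Clc1ccc([C:1](C2CC2)=[O:9])cc1>>C[CH:4]=[O:6].Clc1ccc([C@@H:1](C2CC2)[OH:9])cc1`

`C[CH2:4][OH:6].Clc1ccccc1[C:1](C1CC1)=[O:9]>>C[CH:4]=[O:6].Clc1ccccc1[C@@H:1](C1CC1)[OH:9]`

The two reactions drawn here belong to one class: read from left to right, each is an uncatalysed transfer of two hydrogens from an alcohol to a carbonyl group.

The single change between the two structures is the place of the chlorine atom on the phenyl ring of the ketone. In the 4-chlorophenyl member the chlorine stands on the ring carbon opposite the carbon bonded to C1; in the 2-chlorophenyl member it stands on the ring carbon adjacent to that carbon. Neither the chlorine nor the ring carbon that carries it takes part in a bond that forms or breaks, and in neither member is that ring carbon bonded to a reacting atom. The rest of the drawing is common to both reactions. The ketone has a cyclopropyl ring and the chlorophenyl ring on its carbonyl carbon C1, which is double-bonded to O9. The other reactant is ethanol, whose carbon C4 carries the methyl group, H4 and O6, with H6 on O6. Two bonds break and two form: H4 passes from carbon to carbon, as H4-C4 breaks and H4-C1 forms, and H6 passes from oxygen to oxygen, as O6-H6 breaks and H6-O9 forms. C4-O6 rises to a double bond, and C1-O9 drops to a single bond. The products are acetaldehyde and a secondary alcohol, in which C1 carries the former H4, the hydroxyl group of O9 and the former H6, the cyclopropyl ring and the chlorophenyl ring.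

Electronic energy and the level B3LYP-D3(BJ)/def2-SVP apply to every barrier here; which barrier is the lower is said only for gaps over 1.0 kcal/mol; one set of geometries, from the gas phase, serves both media; the two barriers have the same kind of zero: the separated molecules.

The barriers in the gas phase are 22.1 kcal/mol for the 4-chlorophenyl member and 17.8 kcal/mol for the 2-chlorophenyl member: the two lie 4.3 kcal/mol apart, and the 2-chlorophenyl member has the lower barrier.

The 4-chlorophenyl member comes to a barrier of 23.6 kcal/mol in a conductor-like polarizable continuum model of toluene, the 2-chlorophenyl member to one of 19.7 kcal/mol; the gap is 3.9 kcal/mol, and the lower barrier is the 2-chlorophenyl member's.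

From the gas phase to the conductor-like model of toluene the 4-chlorophenyl member's barrier moves by +1.5 kcal/mol and the 2-chlorophenyl member's by +1.9 kcal/mol; the 2-chlorophenyl member's barrier less the 4-chlorophenyl member's makes a gap of -4.3 kcal/mol before the change and of -3.9 kcal/mol after, a move of 0.4 kcal/mol.

Across 271 counted pairs of 267 reactions in this class, the same change of medium moves a barrier by 1.4 kcal/mol in the median and a pair's gap by 0.2 kcal/mol, sizes without sign; eight of ten gaps move by 0.5 kcal/mol or less; of the 163 pairs with a called gap in the gas phase the order is the same in the conductor-like model of toluene for 144, the other way round for none and too close to call for 19; this pair is one of those counted.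

With a further pair of the class in view, take the gap in the gas phase as the estimate of the gap in the conductor-like model of toluene, usually to within 0.5 kcal/mol; the barriers themselves move at least twice as far: 1.4 kcal/mol in the median against 0.2 kcal/mol; how true the continuum model is lies outside these numbers.

This pair's own move of the gap, 0.4 kcal/mol, lies within the 0.5 kcal/mol that covers eight cases of ten; the pair's order holds: the 2-chlorophenyl member has the lower barrier in the gas phase and in the conductor-like model of toluene.

How often such an estimate holds was counted on some computed cases of the class; for further cases it may hold less often.

The gas-phase barriers are better taken from ωB97M-V/def2-TZVP, which on the same geometries gives 30.5 kcal/mol for the 4-chlorophenyl member and 27.3 kcal/mol for the 2-chlorophenyl member.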